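Before trusting any number, ask what the drawing itself can settle. The reactant `COc1cc[c:9](-[c:8]2[n:7][o:6][c:1](=O)[o:4]2)cc1` is a five-membered heterocycle with one aryl substituent. The aryl group is attached to C8 through C9, and a methoxy group stands para to C9. C8 is bonded to N7 and O4 in the ring, N7 is bonded to O6, and C1 stands between O6 and O4 and carries the carbonyl oxygen. The products are `COc1cc[c:9]([N:7]=[C:8]=[O:4])cc1` and `O=[C:1]=[O:6]`. So C9-N7 forms, whereas C9-C8, N7-O6 and C1-O4 break. Carbon dioxide leaves with C1 and O6, and O4 stays on C8.

What should this cost, judged from the structures alone? The forecaster reasoned that the weak N7-O6 bond would dominate the barrier. It thought the stretching of C1-O4 and the bridging of C9 between C8 and N7 would assist that cleavage. It argued that the para methoxy group should help C9 carry electron density to N7. It reasoned that the bond breaking and ring reorganisation of a single step would still have to be paid for. The forecaster expected the reaction itself to run strongly downhill. It reasoned that carbon dioxide would be an exceptionally stable fragment. It thought the isocyanate would be a stable cumulene conjugated to the ring.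

A number means nothing until its terms are fixed. For what comes next, energies are given in electronic energy at ωB97M-V/def2-TZVP//B3LYP-D3(BJ)/def2-SVP in the gas phase, unless something else is named, and a barrier is counted from the reactant at its lowest located minimum. How high, then, is the saddle point? The calculation arrives at a barrier in electronic energy above the reactant at its lowest located minimum at ωB97M-V/def2-TZVP//B3LYP-D3(BJ)/def2-SVP in the gas phase that comes to 44.8 kcal/mol. Concerning that climb, the blind forecast of 34.0 kcal/mol for the barrier in electronic energy above the reactant at its lowest located minimum at ωB97M-V/def2-TZVP//B3LYP-D3(BJ)/def2-SVP in the gas phase lies 10.8 kcal/mol under the calculated value.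

What of the far side of the saddle point, with the two product molecules apart? The computed step ends with a -35.9 kcal/mol reaction energy in electronic energy between the separate, relaxed molecules of the two sides at ωB97M-V/def2-TZVP//B3LYP-D3(BJ)/def2-SVP in the gas phase. The blind forecast of -58.0 kcal/mol for the reaction energy in electronic energy between the separate, relaxed molecules of the two sides at ωB97M-V/def2-TZVP//B3LYP-D3(BJ)/def2-SVP in the gas phase lies 22.1 kcal/mol under the calculated value.

Is the barrier one fixed quantity, though? The test is to keep the geometries and change the method. The barrier in electronic energy above the reactant at its lowest located minimum in the gas phase, always with the saddle point and the minima on both sides as optimised at B3LYP-D3(BJ)/def2-SVP, comes to 41.5 kcal/mol at B3LYP-D3(BJ)/def2-SVP, 40.1 kcal/mol at B3LYP-D3(BJ)/6-31G(d), 52.2 kcal/mol at M06-2X/6-31G(d), 48.6 kcal/mol at PBE0-D3(BJ)/def2-SVP and 44.8 kcal/mol at ωB97M-V/def2-TZVP.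

The next thing to know is what each change does against the level of the geometries. Going from B3LYP-D3(BJ)/def2-SVP to B3LYP-D3(BJ)/6-31G(d)//B3LYP-D3(BJ)/def2-SVP, in electronic energy in the gas phase, lowers the barrier, counted from the reactant at its lowest located minimum, by 1.4 kcal/mol. Then going from B3LYP-D3(BJ)/def2-SVP to PBE0-D3(BJ)/def2-SVP//B3LYP-D3(BJ)/def2-SVP, in electronic energy in the gas phase, raises the barrier, counted from the reactant at its lowest located minimum, by 7.2 kcal/mol. Next comes the remaining comparison: going from B3LYP-D3(BJ)/def2-SVP to M06-2X/6-31G(d)//B3LYP-D3(BJ)/def2-SVP, in electronic energy in the gas phase, raises the barrier, counted from the reactant at its lowest located minimum, by 10.8 kcal/mol.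

One question remains: what does a continuum around the molecule do to the barrier? Going from the gas phase to a conductor-like polarizable continuum model of acetonitrile at B3LYP-D3(BJ)/def2-SVP, in electronic energy, lowers the barrier, counted from the reactant at its lowest located minimum, by 1.9 kcal/mol, and going from the gas phase to the SMD (solvation model based on density) continuum model of acetonitrile at B3LYP-D3(BJ)/def2-SVP, in electronic energy, lowers the barrier, counted from the reactant at its lowest located minimum, by 2.1 kcal/mol. The second medium gets the same two tests. Going from the gas phase to a conductor-like polarizable continuum model of toluene at B3LYP-D3(BJ)/def2-SVP, in electronic energy, moves the barrier, counted from the reactant at its lowest located minimum, by 1.0 kcal/mol, which counts as about the same, and going from the gas phase to the SMD (solvation model based on density) continuum model of toluene at B3LYP-D3(BJ)/def2-SVP, in electronic energy, moves the barrier, counted from the reactant at its lowest located minimum, by 0.9 kcal/mol, which counts as about the same.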